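`CC[CH:4]=[C:1](C)C.C[C:9](=[O:5])[O:7][OH:3]`

Notes on this step, for later. On the alkene, C1 carries two methyl groups, and C4 carries an ethyl group and one hydrogen. On the other partner, O3 carries H3 and is joined to O7. O7 is joined to C9, and C9 carries a methyl group and a double bond to O5.

The step as drawn: `CC[CH:4]=[C:1](C)C.C[C:9](=[O:5])[O:7][OH:3]>>CC[C@@H:4]1[C:1](C)(C)[O:3]1.C[C:9]([OH:5])=[O:7]`. As drawn, from left to right, this step is an epoxidation of an alkene by a peracid (the Prilezhaev reaction).

Reading the two sides against each other: C4-O3, C1-O3 and H3-O5 form, while O3-H3 and O3-O7 break. The first molecule on the right holds a three-membered ring. C4, C1 and O3 make up that ring, and C4-C1 drops to a single bond. On the other side, O7-C9 rises to a double bond and C9-O5 drops to a single bond, which leaves a carboxylic acid.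

The forecaster pictured O3 passing to both alkene carbons through a single cyclic arrangement, and it expected the whole path to run in one stage with no discrete intermediate. The forecaster reasoned that the rupture of O3-O7 would unlock the electrophilic character of O3, so it expected O3-O7 to change before C4-O3. The forecaster argued that a strongly exothermic transfer should keep the saddle from sitting late. Stretching of O3-O7 should keep it from sitting very early, and the forecaster concluded that the saddle would be central. The forecaster reasoned that the two methyl groups and the ethyl group would make the alkene a good partner for an electrophilic oxygen, and it guessed a barrier from that.

Now the calculation. Energies are given in electronic energy at B3LYP-D3(BJ)/def2-SVP in the gas phase and a barrier is counted from the complex of the two partners, unless something else is named. The bond orders are of Wiberg's kind, in the IAO basis.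

Watch O3 and the atoms around it: once 4% of the stretch of the path in which the bonds change lies behind, the electronic energy at B3LYP-D3(BJ)/def2-SVP in the gas phase has come to 9.1 kcal/mol above the complex of the two partners; C4-O3 measures 2.42 Å (bond order 0.06), C1-O3 measures 2.44 Å (0.05), H3-O5 measures 1.74 Å (0.10), O3-H3 measures 0.99 Å (0.75), O3-O7 measures 1.51 Å (0.88).

Where does the transition state lie? The transition state lies at 36% of the stretch of the path in which the bonds change. The blind forecast that the transition state would be central does not hold: the several forming and breaking bonds have made 25% of their change in bond order at the transition state, on average: by that measure (under 40% early, over 60% late) it is early; where it lies on the way, in per cent of the stretch, is another measure.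

How high is the climb? The calculation has a barrier that comes to 23.6 kcal/mol above the complex of the two partners, in electronic energy at ωB97M-V/def2-TZVP//B3LYP-D3(BJ)/def2-SVP in the gas phase. Beside it stands a barrier that comes to 15.4 kcal/mol above the complex of the two partners, in electronic energy at B3LYP-D3(BJ)/def2-SVP in the gas phase. The blind forecast of 14.0 kcal/mol for the barrier in electronic energy above the complex of the two partners at B3LYP-D3(BJ)/def2-SVP in the gas phase came out 1.4 kcal/mol too low, which counts as a hit.

Do the bonds change together or one after the other? Along the path H3-O5 lags behind O3-O7. Then the bond from O3 to its hydrogen: along the path O3-H3 lags behind C4-O3. Along the path H3-O5 and O3-H3 change together. On the pair O3-O7 and C4-O3, the blind forecast that O3-O7 would change before C4-O3 along the path has the numbers leaning its way: the bond orders put O3-O7 ahead, though not by enough on every measure for a firm call. As for the shape of the path, the forecast that the path would run in one stage holds: along the path the bonds change in one stage.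

H3 is the atom to watch now, with O3-H3 and H3-O5 as its two bonds and O3-O7 beside them: once 74% of the stretch of the path in which the bonds change lies behind, the electronic energy at B3LYP-D3(BJ)/def2-SVP in the gas phase has come to 2.1 kcal/mol above the complex of the two partners; C4-O3 measures 1.75 Å (bond order 0.66), C1-O3 measures 1.82 Å (0.57), H3-O5 measures 1.50 Å (0.27), O3-H3 measures 1.10 Å (0.58), O3-O7 measures 2.16 Å (0.13).

The path goes on beyond the point at 74% of that stretch: the energy there is still 62.2 kcal/mol above the minimum at the product end of the path. Next comes a reaction energy of -60.1 kcal/mol between the minima at the two ends of the path, in electronic energy at B3LYP-D3(BJ)/def2-SVP in the gas phase.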